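Study notes on one step: `C=C/[CH:8]=[N+:4](\C)[CH2-:1].CS[C:6]#[CH:5]>>C=C[C@H:8]1[N:4](C)[CH2:1][C:6](SC)=[CH:5]1`.

Looking at these structures, the forecaster thought the two new bonds would form at different rates. The step drawn here, read from left to right, is a 1,3-dipolar cycloaddition of an azomethine ylide to an alkyne. Partner A is `C=C/[CH:8]=[N+:4](/[CH2-:1])C`, which bears C1, N4 and C8, and partner B is `[CH:5]#[C:6]SC`, which bears C5 and C6.

First, what the drawing says. C1 is a methylene end with a formal negative charge. N4 has a formal positive charge, carries a methyl group and is double-bonded to C8. C8 carries a vinyl group and one hydrogen. On the alkyne, C6 carries the methylthio group and C5 carries the terminal hydrogen. Two bonds form, C8-C5 and C1-C6, and the product ring has five atoms: C8, N4, C1, C6 and C5. C8-N4 drops to a single bond, and C5-C6 is drawn as a double bond in the product. The vinyl group stays on C8 and the methylthio group stays on C6, so both substituents end up on the new ring.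

Now the forecast. The forecaster reasoned that C1 would be the more electron-rich end. It also reasoned that the sulfur on C6 would polarise the triple bond. C8 was thought to be the slower end, with its vinyl group and its more cationic character. So C1-C6 should run ahead and be noticeably shorter at the transition state, while C8-C5 should trail and stay longer. The forecaster assumed that a strongly exergonic step would push the transition state early, with both forming bonds still long. It expected a small frontier-orbital gap between the two reactants, and it reasoned that the methylthio group would activate the alkyne mildly. From that gap it guessed a figure for the barrier.

Energies next. Here the level is M06-2X/def2-TZVP//B3LYP-D3(BJ)/def2-SVP in the gas phase, energies are told in free energy (harmonic, 1 atm) and a barrier is measured from the complex of the two partners, save where something else is named. Across the whole step the calculation arrives at a reaction energy that comes to -64.6 kcal/mol between the minima at the two ends of the path, in free energy (harmonic, 1 atm) at M06-2X/def2-TZVP//B3LYP-D3(BJ)/def2-SVP in the gas phase.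

Then the climb itself. One set of structures, the saddle point and the minima on both sides as optimised at B3LYP-D3(BJ)/def2-SVP, gives a barrier in free energy (harmonic, 1 atm) above the complex of the two partners in the gas phase of 4.5 kcal/mol at B3LYP-D3(BJ)/def2-SVP, 5.3 kcal/mol at B3LYP-D3(BJ)/def2-TZVP, 4.4 kcal/mol at M06-2X/6-31G(d), 4.6 kcal/mol at ωB97M-V/def2-TZVP and 5.7 kcal/mol at M06-2X/def2-TZVP. The blind forecast of 16.0 kcal/mol for the barrier in free energy (harmonic, 1 atm) above the complex of the two partners at M06-2X/def2-TZVP//B3LYP-D3(BJ)/def2-SVP in the gas phase proved 10.3 kcal/mol too high.

What goes into that climb? Each partner has to change shape, and the electronic distortion energy of partner A at B3LYP-D3(BJ)/def2-SVP in the gas phase, 4.8 kcal/mol, and that of partner B, 5.3 kcal/mol, are about the same. Against this cost stands an electronic interaction energy of -15.3 kcal/mol between the two distorted partners at the transition state at B3LYP-D3(BJ)/def2-SVP in the gas phase.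

Next, the frontier orbitals of the separate partners. Partner A has the HOMO of partner A at -4.2 eV at B3LYP-D3(BJ)/def2-SVP and the LUMO of partner A at -0.9 eV at B3LYP-D3(BJ)/def2-SVP. Partner B has the HOMO of partner B at -6.2 eV at B3LYP-D3(BJ)/def2-SVP and the LUMO of partner B at -0.1 eV at B3LYP-D3(BJ)/def2-SVP. Pairing them across, the gap from the HOMO of partner B to the LUMO of partner A at B3LYP-D3(BJ)/def2-SVP, 5.3 eV, is larger than the gap from the HOMO of partner A to the LUMO of partner B at B3LYP-D3(BJ)/def2-SVP, 4.0 eV.

On to the geometry of the saddle point. The optimised structure has a C8-C5 distance of 2.43 Å at the transition state. The forecast of 2.60 Å for C8-C5 proved 0.17 Å too long.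

The other new bond comes next, and here the saddle point has a C1-C6 distance of 2.49 Å. The forecast of 2.20 Å for C1-C6 proved 0.29 Å too short. For scale, the minimum at the far end has a C8-C5 distance of 1.51 Å at the product end of the path and a C1-C6 distance of 1.51 Å.

Bond orders give the second view of the same point. By bond order is meant the Wiberg bond order in the IAO basis, by charge the IAO charge, at B3LYP-D3(BJ)/def2-SVP. The new bonds appear as C8-C5 with a bond order of 0.21 at the transition state and C1-C6 with a bond order of 0.20. Among the old bonds the calculation has C8-N4 with a bond order of 1.28, N4-C1 with a bond order of 1.35 and C5-C6 with a bond order of 2.55. Electrons move between the partners as well: partner A has given up 0.16 e of charge at the transition state, and partner B has taken up 0.16 e of charge at the transition state.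

Last, the course of the path. In the calculation, along the path the bonds change in one stage. For the two new bonds, along the path C8-C5 and C1-C6 change together. Counted as progress, C8-C5 stands at 18% of its change in bond order at the transition state, and C1-C6 stands at 17% of its change in bond order. On average the two forming bonds stand at 18% of their change in bond order. The blind forecast that the transition state would be early holds: the transition state is early.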